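Which bonds change, and between which labelled atoms, in the step `COC(=O)[N:9]=[S@:5](C)[CH2:7][CH:3]=[CH2:2]>>COC(=O)[N:9]([CH2:2][CH:3]=[CH2:7])[S:5]C`? In the reactant, sulfur S5 bears a methyl group, a double bond to N9 and an allyl chain attached through its methylene carbon C7; N9 carries the methoxycarbonyl group, and the chain continues from C7 to C3, which is joined by a double bond to the terminal methylene carbon C2. As drawn, from left to right, this step is a [2,3] rearrangement of an allyl sulfilimine to an N-allyl sulfenamide. The new bond C2-N9 forms at the terminal carbon of the chain, and C7-S5 breaks at its other end. Within the chain, C3-C7 rises to a double bond and C2-C3 drops to a single bond, with C7 as the terminal methylene carbon in the product. The sulfur-nitrogen bond is drawn double in the reactant and single in the product, where N9 bears three single bonds: to C2, to S5 and to the carbonyl carbon of the methoxycarbonyl group. Sulfur S5 has a stereo mark in the reactant as drawn and none in the product, where it bears the methyl group and N9. A solvent model enters by single points alone, on the geometries optimised in the gas phase; each barrier stands above the reactant at its lowest located minimum; every barrier here is an electronic energy at B3LYP-D3(BJ)/def2-SVP. For this step a barrier of 14.8 kcal/mol in a conductor-like polarizable continuum model of acetonitrile stands beside one of 14.2 kcal/mol in the SMD (solvation model based on density) continuum model of acetonitrile, a shift of -0.6 kcal/mol with the change of model. Looking at all 43 counted steps of this class, this change of model moves the barrier by -0.7 kcal/mol in the median; -0.8 kcal/mol to -0.4 kcal/mol covers eight of ten steps; this step belongs to those counted and lies within that span. Turning to a further step of this class, take 0.7 kcal/mol off the value in the conductor-like model of acetonitrile, and the result estimates that step's barrier in the SMD model of acetonitrile, the margin being 0.3 kcal/mol, the farthest that the span runs from its median; what the margin covers is the shift's spread among the counted steps, not a model's error. This step's barrier by the rule is 14.8 kcal/mol less 0.7 kcal/mol, which is 14.1 kcal/mol, while the SMD model of acetonitrile gives 14.2 kcal/mol, a distance of 0.1 kcal/mol, inside the margin; without the 0.7 kcal/mol of the rule the gap is 0.6 kcal/mol. On the same geometries the more reliable ωB97M-V/def2-TZVP puts this step's gas-phase barrier 10.7 kcal/mol higher than B3LYP-D3(BJ)/def2-SVP does.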